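`C/[N:4]=[CH:3]/[CH:5]=[C:2](/C(F)(F)F)[O:7][C:9](C)=O`

N4-C9 has to be made and O7-C9 has to be broken in `C/[N:4]=[CH:3]/[CH:5]=[C:2](/C(F)(F)F)[O:7][C:9](C)=O>>C[N:4](/[CH:3]=[CH:5]\[C:2](C(F)(F)F)=[O:7])[C:9](C)=O`. That is one new bond and one lost bond, and C9 is the atom that changes partners. C9 carries a methyl group and a carbonyl oxygen on both sides of the arrow. On the left it stands on O7, and on the right it stands on N4. Between O7 and N4 lie C2, C5 and C3, so I walk along that chain. N4-C3 drops to a single bond. C3-C5 rises to a double bond. C5-C2 drops to a single bond. C2-O7 rises to a double bond. O7 starts between C2 and C9 and ends as a carbonyl oxygen on C2. N4 starts with two neighbours and ends with three: its methyl carbon, C3 and C9. C2 keeps the trifluoromethyl group throughout.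

The step drawn here, read from left to right, is a 1,5-shift of an acyl group from oxygen to nitrogen.

I commit to that reading and turn to energies. The saddle point and the minima on both sides were optimised at B3LYP-D3(BJ)/def2-SVP in gas phase. Every other level is a single point on those geometries. How high is the barrier of this step? How far does that number differ from level to level? Which way does each shift run?

I fix the convention now: the level is B3LYP-D3(BJ)/def2-SVP in the gas phase, the energies are given in electronic energy and a barrier is counted from the reactant at its lowest located minimum, unless something else is named. The geometry's own level yields a 9.0 kcal/mol barrier in electronic energy above the reactant at its lowest located minimum at B3LYP-D3(BJ)/def2-SVP in the gas phase. I take the single points one at a time. The opening one brings a 10.0 kcal/mol barrier in electronic energy above the reactant at its lowest located minimum at B3LYP/def2-SVP//B3LYP-D3(BJ)/def2-SVP in the gas phase. Next comes a 10.5 kcal/mol barrier in electronic energy above the reactant at its lowest located minimum at ωB97X-D/6-311+G(d,p)//B3LYP-D3(BJ)/def2-SVP in the gas phase. Then I write down an 11.2 kcal/mol barrier in electronic energy above the reactant at its lowest located minimum at ωB97X-D/def2-TZVP//B3LYP-D3(BJ)/def2-SVP in the gas phase. The last single point brings a 12.1 kcal/mol barrier in electronic energy above the reactant at its lowest located minimum at M06-2X/def2-TZVP//B3LYP-D3(BJ)/def2-SVP in the gas phase.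

Now the reaction energies. How does the product stand against the reactant? The geometry's own level yields a -11.8 kcal/mol reaction energy in electronic energy between the reactant and the product, each at its lowest located minimum at B3LYP-D3(BJ)/def2-SVP in the gas phase. The opening single point brings a -11.2 kcal/mol reaction energy in electronic energy between the reactant and the product, each at its lowest located minimum at B3LYP/def2-SVP//B3LYP-D3(BJ)/def2-SVP in the gas phase. Next comes a -11.9 kcal/mol reaction energy in electronic energy between the reactant and the product, each at its lowest located minimum at ωB97X-D/6-311+G(d,p)//B3LYP-D3(BJ)/def2-SVP in the gas phase. Then I write down a -11.2 kcal/mol reaction energy in electronic energy between the reactant and the product, each at its lowest located minimum at ωB97X-D/def2-TZVP//B3LYP-D3(BJ)/def2-SVP in the gas phase. The last single point brings a -8.9 kcal/mol reaction energy in electronic energy between the reactant and the product, each at its lowest located minimum at M06-2X/def2-TZVP//B3LYP-D3(BJ)/def2-SVP in the gas phase.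

I have all the barriers, so I turn to the shifts and keep the same order of levels. What does the dispersion term do to the barrier? At B3LYP-D3(BJ)/def2-SVP, in electronic energy, the D3(BJ) dispersion term moves the barrier, counted from the reactant at its lowest located minimum, by 1.0 kcal/mol: the two values count as about the same. Which way does the next single point shift it? Set against B3LYP-D3(BJ)/def2-SVP, ωB97X-D/6-311+G(d,p)//B3LYP-D3(BJ)/def2-SVP raises the barrier, counted from the reactant at its lowest located minimum, by 1.5 kcal/mol; both barriers are in electronic energy in the gas phase. And the one after that? Set against B3LYP-D3(BJ)/def2-SVP, ωB97X-D/def2-TZVP//B3LYP-D3(BJ)/def2-SVP raises the barrier, counted from the reactant at its lowest located minimum, by 2.2 kcal/mol; both barriers are in electronic energy in the gas phase. One shift remains. Set against B3LYP-D3(BJ)/def2-SVP, M06-2X/def2-TZVP//B3LYP-D3(BJ)/def2-SVP raises the barrier, counted from the reactant at its lowest located minimum, by 3.1 kcal/mol; both barriers are in electronic energy in the gas phase.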